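Let me set the step down before I touch it: `C1CC1[N+:8](=[CH2:1])[O-:6].Cl[C:7]#[CH:4]>>Cl[C:7]1=[CH:4][CH2:1][N:8](C2CC2)[O:6]1`.

Two bonds have to be made: C1-C4 and O6-C7. Neither is there on the left. C1 is the methylene carbon of the nitrone, double-bonded to N8. O6 carries the negative charge and N8 the positive one. C4 is the alkyne carbon that bears hydrogen, and C7 is the one that bears chlorine. What has to break? No atom leaves, so I count no bond as broken outright. C1-N8 drops to a single bond. C4-C7 is triple on the left and double on the right. N8 keeps its cyclopropyl group and ends up neutral. Chlorine stays on C7. I walk round the product: C1, C4, C7, O6, N8, and back to C1. That is a ring of five atoms.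

As drawn, from left to right, this step is a 1,3-dipolar cycloaddition of a nitrone to an alkyne.

Now my questions. How high is the barrier? What number do I quote when one saddle point is worked at several levels? Where does the figure stand once a continuum surrounds the molecules? Where does the path end?

I take the height now, and I fix my convention before any energy: the level is ωB97M-V/def2-TZVP//B3LYP-D3(BJ)/def2-SVP in the gas phase, the energies are given in electronic energy and a barrier is counted from the separated molecules, unless something else is named. For this saddle point I write down a barrier that comes to 12.7 kcal/mol above the separated molecules, in electronic energy at ωB97M-V/def2-TZVP//B3LYP-D3(BJ)/def2-SVP in the gas phase.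

That is one number of several. I hold the geometries still and swap only the method. Keeping the structures of the saddle point and of the minima on both sides as B3LYP-D3(BJ)/def2-SVP gave them, the barrier in electronic energy above the separated molecules in the gas phase is 8.4 kcal/mol at B3LYP-D3(BJ)/def2-SVP, 12.0 kcal/mol at B3LYP-D3(BJ)/def2-TZVP, 9.9 kcal/mol at M06-2X/6-31G(d), 13.8 kcal/mol at M06-2X/def2-TZVP and 12.7 kcal/mol at ωB97M-V/def2-TZVP.

Now I take the comparisons one at a time, each against the method that made the geometries. Set against B3LYP-D3(BJ)/def2-SVP, B3LYP-D3(BJ)/def2-TZVP//B3LYP-D3(BJ)/def2-SVP raises the barrier, counted from the separated molecules, by 3.6 kcal/mol; both barriers are in electronic energy in the gas phase. Next, set against B3LYP-D3(BJ)/def2-SVP, M06-2X/6-31G(d)//B3LYP-D3(BJ)/def2-SVP raises the barrier, counted from the separated molecules, by 1.5 kcal/mol; both barriers are in electronic energy in the gas phase. Last of the three, set against B3LYP-D3(BJ)/def2-SVP, M06-2X/def2-TZVP//B3LYP-D3(BJ)/def2-SVP raises the barrier, counted from the separated molecules, by 5.4 kcal/mol; both barriers are in electronic energy in the gas phase.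

The medium comes now. I have two solvents and two continuum models, which makes four entries. The barrier, counted from the separated molecules, rises by 1.9 kcal/mol on the way from the gas phase into a conductor-like polarizable continuum model of acetonitrile, at B3LYP-D3(BJ)/def2-SVP, in electronic energy. With the second model of that solvent, the barrier, counted from the separated molecules, moves by 0.3 kcal/mol on the way from the gas phase into the SMD (solvation model based on density) continuum model of acetonitrile, at B3LYP-D3(BJ)/def2-SVP, in electronic energy: the two values count as about the same. I turn to the other solvent: the barrier, counted from the separated molecules, rises by 1.1 kcal/mol on the way from the gas phase into a conductor-like polarizable continuum model of toluene, at B3LYP-D3(BJ)/def2-SVP, in electronic energy. And with its second model, the barrier, counted from the separated molecules, moves by 0.1 kcal/mol on the way from the gas phase into the SMD (solvation model based on density) continuum model of toluene, at B3LYP-D3(BJ)/def2-SVP, in electronic energy: the two values count as about the same.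

One question remains. The ring product stands at the end of the path.

The path shows a reaction energy of -47.7 kcal/mol between the minima at the two ends of the path, in electronic energy at B3LYP-D3(BJ)/def2-SVP in the gas phase.

It also shows a reaction energy of -50.8 kcal/mol between the minima at the two ends of the path, in electronic energy at ωB97M-V/def2-TZVP//B3LYP-D3(BJ)/def2-SVP in the gas phase.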